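Read as drawn, a trifluoromethyl group and a pyridyl ring stand on reacting atoms of this step, and a ring oxygen stands on a third: `O=c1o[cH:7][cH:2][cH:6][c:4]1C(F)(F)F.c1ccc([C:3]#[CH:5])nc1>>O=C1O[C@@H:7]2[CH:2]=[CH:6][C@@:4]1(C(F)(F)F)[C:3](c1ccccn1)=[CH:5]2`. The step drawn here, read from left to right, is a Diels-Alder reaction of a 2-pyrone with an alkyne.

The pyrone `O=c1o[cH:7][cH:2][cH:6][c:4]1C(F)(F)F` is a six-membered ring of five carbons and one oxygen, with a carbonyl carbon between that oxygen and C4. C4 carries the trifluoromethyl group and no hydrogen. C7, at the other end of the reacting carbon chain, is bonded to the ring oxygen and carries one hydrogen. C2 and C6 lie between them, each with one hydrogen; C6 is bonded to C4, and C2 to C7. The alkyne `[CH:5]#[C:3]c1ccccn1` has its triple bond between C3 and C5. C3 carries the pyridyl ring, joined through the ring carbon next to the nitrogen, and C5 is the terminal carbon, with one hydrogen.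

The two molecules are joined at two places. C4-C3 forms, linking the substituted carbon of the pyrone to the substituted carbon of the alkyne, and C7-C5 forms, linking the oxygen-bearing carbon to the terminal one. In the pyrone, C4-C6 and C2-C7 each drop to a single bond, and C6-C2 rises to a double bond. C3-C5 goes from the triple bond of the alkyne to a double bond. The product has a new six-membered all-carbon ring, C4, C3, C5, C7, C2 and C6, with the ester unit of the pyrone spanning C4 and C7 as a two-atom bridge. C4 now bears the trifluoromethyl group, the carbonyl carbon, C3 and C6; C7 bears the ring oxygen, one hydrogen, C5 and C2.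

Geometries from B3LYP-D3(BJ)/def2-SVP; on them electronic energies in the gas phase, barriers from the separated molecules. From B3LYP/def2-SVP to B3LYP-D3(BJ)/def2-SVP this step's barrier goes from 24.8 kcal/mol to 14.2 kcal/mol: by -10.6 kcal/mol. Eight of ten of the 77 steps of its class computed alike show a move between -11.0 kcal/mol and -8.9 kcal/mol, with a median of -10.0 kcal/mol: this step lies inside that span. What to allow for on a next step of this class computed alike: 1.1 kcal/mol around the barrier at B3LYP/def2-SVP with the class's median added, as in eight of ten or more of these steps. For this step the sum is 14.8 kcal/mol and the barrier at B3LYP-D3(BJ)/def2-SVP 14.2 kcal/mol: 0.6 kcal/mol apart, within the allowance; without the median added the miss is 10.6 kcal/mol; this step is one of the 77 steps counted. B3LYP-D3(BJ)/def2-SVP puts this step's barrier too low: on the same geometries ωB97M-V/def2-TZVP gives 22.7 kcal/mol.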